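The ring in which the bonds change in `C=C/[CH:2]=[N+:9](/C)[O-:7].N#CC[C:4]#[CH:5]>>C=C[C@H:2]1[N:9](C)[O:7][CH:5]=[C:4]1CC#N` has five atoms: C2, N9 and O7 from one molecule, C4 and C5 from the other. The molecule that supplies C2 is a nitrone. Its C2 is doubly bonded to N9, which carries a positive formal charge, a methyl group and O7, the oxygen with the negative formal charge. C2 bears one hydrogen and a vinyl group. The other molecule is a terminal alkyne: C5 bears a hydrogen, and C4 bears a cyanomethyl group, a methylene joined to a cyano group. Two bonds form, C2-C4 at the carbon end of the nitrone and O7-C5 at its oxygen end. C2-N9 drops to a single bond, and C4-C5 drops to a double bond. The product has a new five-membered ring in which both formal charges are gone. In it C2 is a stereocentre bonded to C4, N9, a hydrogen and the vinyl group, C4 is an alkene carbon bonded to C2, and C5 now bears O7.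

The numbers of 43 reactions of our own computing, each, as drawn, a 1,3-dipolar cycloaddition of a nitrone to an alkyne, stand together on a card (a summary in numbers, counted over reactions of one class) of this reaction's class; without exception they pair a nitrone with a terminal alkyne; the card takes, of each reaction, the path that bonds the substituted carbon of the alkyne to the carbon end of the dipole. Among the card's reactions the group on the nitrone's carbon and the group on the triple bond change; that is all in which they differ as drawn. The level is ωB97M-V/def2-TZVP//B3LYP-D3(BJ)/def2-SVP in the gas phase, the energies are electronic, and a barrier counts from the separated molecules. The card's barriers have a median of 9.8 kcal/mol; eight of ten lie between 7.8 kcal/mol and 16.5 kcal/mol. On its own members, one left out at a time, the card's estimate errs by 2.6 kcal/mol on the mean and stays within two kcal/mol for 53% of them. The card's estimate for this reaction, made without it, comes to 9.6 kcal/mol. Computed for this reaction itself, the barrier is 11.5 kcal/mol. Among the card's barriers this one lies inside the span that holds eight of ten. The estimate stands 1.9 kcal/mol too low, which is smaller than the 2.6 kcal/mol that the card errs by on the mean. At the saddle point, C2-C4: between 2.22 Å and 2.32 Å in eight of ten of the card's reactions, 2.25 Å by the card's estimate, 2.24 Å in the calculation; O7-C5: between 1.95 Å and 2.09 Å in eight of ten of the card's reactions, 2.02 Å by the card's estimate, 1.98 Å in the calculation.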